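Let us put the step on the board: `C1CC1[N+:3](=[CH2:8])[O-:7].C/[N:6]=[CH:9]/CC(F)(F)F>>C[N:6]1[O:7][N:3](C2CC2)[CH2:8][C@@H:9]1CC(F)(F)F`. We begin with what sits on the reacting atoms. N3 carries a cyclopropyl ring and a formal positive charge, O7 carries a formal negative charge, and C8 is a bare methylene end. In the other molecule, N6 carries a methyl group, while C9 has one hydrogen and a methylene link to a trifluoromethyl group.

Two bonds form, C8-C9 and O7-N6. C8-N3 drops to a single bond, and C9-N6 drops to a single bond. The product has a five-membered ring made of N3, O7, N6, C9 and C8, with the cyclopropyl ring still on N3 and the methyl group still on N6.

The step drawn here, read from left to right, is a 1,3-dipolar cycloaddition of a nitrone to an imine. This way round is one of two ways in which these two partners could add; calculation alone does not settle which way such partners take in an experiment.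

The saddle point we have in front of us is the endo one, with the methyl group on N6 pointing to the side of N3. How high is it? How does that number move among levels of theory on one set of structures, and how does it move once a continuum surrounds the molecules? And where does the step end?

We start with the conventions: here the level is ωB97M-V/def2-TZVP//B3LYP-D3(BJ)/def2-SVP in the gas phase, energies are told in electronic energy and a barrier is measured from the separated molecules, save where something else is named. The calculation gives a 28.2 kcal/mol barrier at ωB97M-V/def2-TZVP//B3LYP-D3(BJ)/def2-SVP in the gas phase, in electronic energy, above the separated molecules for this step.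

What do other levels make of the same saddle point? Keeping the structures of the saddle point and of the minima on both sides as B3LYP-D3(BJ)/def2-SVP gave them, the barrier in electronic energy above the separated molecules in the gas phase is 22.2 kcal/mol at B3LYP-D3(BJ)/def2-SVP, 24.6 kcal/mol at M06-2X/6-31G(d), 24.6 kcal/mol at PBE0-D3(BJ)/def2-TZVP, 28.1 kcal/mol at ωB97X-D/def2-TZVP and 28.2 kcal/mol at ωB97M-V/def2-TZVP.

Now we write each shift against the level that produced the geometries. First, from B3LYP-D3(BJ)/def2-SVP to M06-2X/6-31G(d)//B3LYP-D3(BJ)/def2-SVP the barrier, counted from the separated molecules, rises by 2.4 kcal/mol; both barriers are in electronic energy in the gas phase. Second, from B3LYP-D3(BJ)/def2-SVP to PBE0-D3(BJ)/def2-TZVP//B3LYP-D3(BJ)/def2-SVP the barrier, counted from the separated molecules, rises by 2.4 kcal/mol; both barriers are in electronic energy in the gas phase. Third, from B3LYP-D3(BJ)/def2-SVP to ωB97X-D/def2-TZVP//B3LYP-D3(BJ)/def2-SVP the barrier, counted from the separated molecules, rises by 5.9 kcal/mol; both barriers are in electronic energy in the gas phase.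

Last come four further cases, and we take them in turn. In the opening case, the barrier, counted from the separated molecules, moves by 0.6 kcal/mol on the way from the gas phase into a conductor-like polarizable continuum model of acetonitrile, at B3LYP-D3(BJ)/def2-SVP, in electronic energy: the two values count as about the same. With the second model of that same solvent, the barrier, counted from the separated molecules, falls by 1.5 kcal/mol on the way from the gas phase into the SMD (solvation model based on density) continuum model of acetonitrile, at B3LYP-D3(BJ)/def2-SVP, in electronic energy. Turning to the other solvent, the barrier, counted from the separated molecules, moves by 0.3 kcal/mol on the way from the gas phase into a conductor-like polarizable continuum model of toluene, at B3LYP-D3(BJ)/def2-SVP, in electronic energy: the two values count as about the same. With its second model, the barrier, counted from the separated molecules, moves by 0.1 kcal/mol on the way from the gas phase into the SMD (solvation model based on density) continuum model of toluene, at B3LYP-D3(BJ)/def2-SVP, in electronic energy: the two values count as about the same.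

Where does the step lead? The path has a 5.0 kcal/mol reaction energy at ωB97M-V/def2-TZVP//B3LYP-D3(BJ)/def2-SVP in the gas phase, in electronic energy, between the minima at the two ends of the path. It also has a 10.1 kcal/mol reaction energy at B3LYP-D3(BJ)/def2-SVP in the gas phase, in electronic energy, between the minima at the two ends of the path.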